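Let us start with what is drawn. On the board we have `C[N+:5](=[NH:3])[NH-:4]` and `[CH2:8]=[CH2:9]`. A methyl group sits on N5, the central nitrogen of a chain of three, and N5 carries the formal positive charge. N3 and N4 are the ends of that chain and each carries one hydrogen, while N4 carries the formal negative charge. C8 and C9 carry hydrogens and nothing else. N3-C8 and N4-C9 have to form, and we arrive at `CN1NCCN1`, a five-membered ring with three nitrogens in a row.

What would one expect for the climb? The forecaster pictured the nitrogen chain as a dipole with a high-lying filled orbital and a low-lying empty one. It reasoned that both orbital interactions with ethylene should be favourable. It judged that the dipole would be poorly stabilized in its open-chain form and that the distortion needed would be small. The forecaster expected a low barrier. The forecaster reasoned that over the whole step two strong sigma bonds between nitrogen and carbon would replace one carbon-carbon pi bond and the delocalized pi system of the dipole. It thought the dipole would give up little. It assumed that lone-pair repulsion between neighbouring nitrogens would trim the gain somewhat. The forecaster expected a strongly downhill step.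

Now we need energies. For all that comes, barriers are counted from the separated molecules; unless something else is named they are given in electronic energy, in the gas phase, at ωB97M-V/def2-TZVP//B3LYP-D3(BJ)/def2-SVP. For this saddle point the calculation gives a barrier in electronic energy above the separated molecules at ωB97M-V/def2-TZVP//B3LYP-D3(BJ)/def2-SVP in the gas phase that comes to 15.3 kcal/mol. The blind forecast of 9.0 kcal/mol for the barrier in electronic energy above the separated molecules at ωB97M-V/def2-TZVP//B3LYP-D3(BJ)/def2-SVP in the gas phase was 6.3 kcal/mol too low. The two ends of the step are separated by a reaction energy of -35.8 kcal/mol in electronic energy between the separate, relaxed molecules of the two sides at ωB97M-V/def2-TZVP//B3LYP-D3(BJ)/def2-SVP in the gas phase. As for the energy of the whole step, the blind forecast of -48.0 kcal/mol for the reaction energy in electronic energy between the separate, relaxed molecules of the two sides at ωB97M-V/def2-TZVP//B3LYP-D3(BJ)/def2-SVP in the gas phase was 12.2 kcal/mol too low.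

Let us stay at the same saddle point and leave the bare electronic energy. Zero-point energy comes first, and with it we have a barrier in electronic energy with zero-point energy above the separated molecules at ωB97M-V/def2-TZVP//B3LYP-D3(BJ)/def2-SVP in the gas phase that comes to 17.5 kcal/mol. Then we reach a barrier in enthalpy above the separated molecules at ωB97M-V/def2-TZVP//B3LYP-D3(BJ)/def2-SVP in the gas phase that comes to 16.2 kcal/mol. Next comes a barrier in free energy (harmonic, 1 atm) above the separated molecules at ωB97M-V/def2-TZVP//B3LYP-D3(BJ)/def2-SVP in the gas phase that comes to 29.4 kcal/mol. The low modes get their own treatment, which brings a barrier in free energy (low modes after Grimme, 1 atm) above the separated molecules at ωB97M-V/def2-TZVP//B3LYP-D3(BJ)/def2-SVP in the gas phase that comes to 28.9 kcal/mol. A standard state fixes the reference of a free energy: a fixed pressure for a gas, a fixed concentration for dissolved molecules. On the concentration footing we write a barrier in free energy (harmonic, 1 M) above the separated molecules at ωB97M-V/def2-TZVP//B3LYP-D3(BJ)/def2-SVP in the gas phase that comes to 27.5 kcal/mol. With the low modes treated as before, that becomes a barrier in free energy (low modes after Grimme, 1 M) above the separated molecules at ωB97M-V/def2-TZVP//B3LYP-D3(BJ)/def2-SVP in the gas phase that comes to 27.0 kcal/mol.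

From where do we count? So far the zero has been the two molecules far apart. Counted from the complex of the two partners the barrier in electronic energy at B3LYP-D3(BJ)/def2-SVP in the gas phase is 4.3 kcal/mol higher than counted from the separated molecules. The depth of the complex is no sharp number here: in a double-zeta basis close partners borrow each other's basis functions, and that lowers both the complex and the transition state by a few kcal/mol against the separated molecules. Let us now take that complex as the zero. The calculation arrives at a barrier in electronic energy above the complex of the two partners at ωB97M-V/def2-TZVP//B3LYP-D3(BJ)/def2-SVP in the gas phase that comes to 18.0 kcal/mol. On the same zero, the free energy stands as a barrier in free energy (harmonic, 1 atm) above the complex of the two partners at ωB97M-V/def2-TZVP//B3LYP-D3(BJ)/def2-SVP in the gas phase that comes to 22.4 kcal/mol.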